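`C[C:10]1=[C:5](C(F)(F)F)[C:1](=[O:9])[C:6](=[O:2])[O:4]1>>C[C:10]([C:5](C(F)(F)F)=[C:1]=[O:9])=[O:4].[C-:6]#[O+:2]`

`C[C:10]1=[C:5](Br)[C:1](=[O:9])[C:6](=[O:2])[O:4]1>>C[C:10]([C:5](Br)=[C:1]=[O:9])=[O:4].[C-:6]#[O+:2]`

The two reactions drawn here belong to one class: read from left to right, each is a loss of carbon monoxide from a furan-2,3-dione to an alpha-oxoketene.

The trifluoromethyl member and the bromo member share one skeleton, a five-membered ring of four carbon atoms and one oxygen atom that carries a methyl group and two adjacent carbonyl groups. The ring oxygen O4 is bonded to C10 and to C6. C10 bears the methyl group and is double-bonded to C5. C1 and C6 are the carbonyl carbons, with O9 on C1 and O2 on C6, and they are bonded to each other. In both members two bonds break, O4-C6 and C6-C1, and no new bond forms. The ring opens at O4-C6, and C6 leaves with O2. In the remaining chain O4-C10 rises to a double bond, C5-C10 drops to a single bond and C1-C5 rises to a double bond; in the departing carbon monoxide C6-O2 rises to a triple bond. The one change from member to member is the group on C5: a trifluoromethyl group in the trifluoromethyl member, a bromine atom in the bromo member. C5 stands in neither breaking bond; it is bonded to C1, which loses its bond to C6. Each reaction gives carbon monoxide and an open-chain alpha-oxoketene, in which C10 is a ketone carbon bearing the methyl group and C5, C1 and O9 form the ketene unit.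

Each structure is the one optimised at B3LYP-D3(BJ)/def2-SVP, whatever the level of its energy; for either member a barrier is the height above the reactant at its lowest located minimum; all barriers here are electronic energies in the gas phase; which barrier is the lower is said only for gaps over 1.0 kcal/mol. At M06-2X/def2-TZVP the barrier is 28.3 kcal/mol for the trifluoromethyl member and 31.2 kcal/mol for the bromo member, a gap of 2.9 kcal/mol with the trifluoromethyl member as the lower. At ωB97M-V/def2-TZVP one finds a barrier of 27.7 kcal/mol for the trifluoromethyl member and of 30.2 kcal/mol for the bromo member; between the two lies a gap of 2.5 kcal/mol, the trifluoromethyl member being the lower. The change from M06-2X/def2-TZVP to ωB97M-V/def2-TZVP moves the trifluoromethyl member's barrier by -0.6 kcal/mol and the bromo member's by -1.0 kcal/mol; taken as the bromo member's barrier less the trifluoromethyl member's, the gap is +2.9 kcal/mol at M06-2X/def2-TZVP and +2.5 kcal/mol at ωB97M-V/def2-TZVP, a move of 0.4 kcal/mol. With 345 pairs of 238 reactions of this class counted, a single barrier moves by a median of 1.2 kcal/mol, the gap of a pair by a median of 0.2 kcal/mol, signs left aside; eight of ten gaps stay within 0.6 kcal/mol; where the gap is called at M06-2X/def2-TZVP, in 196 pairs, the order holds at ωB97M-V/def2-TZVP in 186, turns in none and is too close to call in 10; this pair is one of those counted. Turning to a further pair of the class, the gap at ωB97M-V/def2-TZVP is estimated as the gap at M06-2X/def2-TZVP, plus or minus 0.6 kcal/mol in eight cases of ten; against a gap's 0.2 kcal/mol, a barrier's own median move is 1.2 kcal/mol: twice as much or more; what is counted is what the change of level does to a pair's gap, not the error of either level. This pair's own move of the gap, 0.4 kcal/mol, lies within the 0.6 kcal/mol that covers eight cases of ten; the pair's order holds: the trifluoromethyl member has the lower barrier at M06-2X/def2-TZVP and at ωB97M-V/def2-TZVP.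

How often such an estimate holds was counted on some computed cases of the class; for further cases it may hold less often.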